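The forecaster had before it only the drawn structures, the list of bonds that change, and the method to be applied; it had no energy and no geometry from the calculation. The reactant is `C[c:4]1[cH:2][nH][c:7](=O)[nH:6]1`, a five-membered ring in which the carbonyl carbon C7 is bonded to both ring nitrogens, one of them N6. The product is `[H]/N=C(\C)C1NC1=O`. In the labelled form the step reads `C[c:4]1[cH:2][nH][c:7](=O)[nH:6]1>>[H]/[N:6]=[C:4](\C)[CH:2]1N[C:7]1=O`. The drawings show that N6-C7 breaks and that C7-C2 forms. C7 thereby ends in a three-membered ring with C2 and the other nitrogen. N6 is left outside that ring as the nitrogen of an imine on C4, the carbon that carries the methyl group. The reacting atoms C7, N6, C4 and C2 make up a ring of four atoms at the saddle point.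

From these drawings alone the forecaster reasoned that the carbonyl carbon migrates from nitrogen to carbon in one continuous motion. It thought that the delocalization of the five-membered ring would be given up along the way. The forecaster judged that the small lactam ring would be costly to build, and it reasoned that the product should therefore lie high above the reactant. The forecaster inferred that the transition state would be late. On the geometry, it expected the new bond to C2 to be already fairly short and the old bond to N6 to be substantially stretched. The forecaster pictured C7 as almost bridging the two atoms, and it thought that the bias would be toward C2. The methyl group was thought to offer only slight help to the developing imine. For the barrier, the forecaster argued that the two costs should accumulate along the whole path, so it expected a height above that of ordinary pericyclic shifts.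

The geometry of the saddle point comes before any energy. The calculation gives 2.06 Å for C7-C2 and 2.29 Å for N6-C7 at the transition state. For reference, the calculation places N6-C7 measuring 1.39 Å at the reactant end of the path and C7-C2 measuring 1.49 Å at the product end of the path. The stationary point carries a single imaginary frequency of 415i cm-1. To describe how the bonding is distributed a convention is needed: by bond order is meant the Wiberg bond order in the IAO basis, by charge the IAO charge, at B3LYP-D3(BJ)/def2-SVP. On that footing the calculation finds a C7-C2 bond order of 0.24 at the transition state and an N6-C7 bond order of 0.20. Expressed as progress, C7-C2 has covered 25% of the way to its product bond order, whereas N6-C7 has covered 84% of the way to its product bond order. As for the sequence, along the path N6-C7 changes before C7-C2. For the pair as a whole, the two forming and breaking bonds have made 55% of their change in bond order on average at the transition state. The two bonds that flank C4 in the four-atom ring respond as well: the calculation gives an N6-C4 bond order of 1.57 and a C4-C2 bond order of 1.30. The charges describe the separating atoms, with a charge of -0.31 e on N6 at the reactant end of the path set against a charge of -0.58 e on N6 at the transition state.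

The energies require their own convention: the level is ωB97M-V/def2-TZVP//B3LYP-D3(BJ)/def2-SVP in the gas phase and the energies are given in electronic energy, unless something else is named; a barrier is counted from the minimum at the reactant end of the path. The calculation gives an 81.7 kcal/mol barrier in electronic energy above the minimum at the reactant end of the path at ωB97M-V/def2-TZVP//B3LYP-D3(BJ)/def2-SVP in the gas phase. The two minima are separated by a reaction energy of 52.2 kcal/mol in electronic energy between the minima at the two ends of the path at ωB97M-V/def2-TZVP//B3LYP-D3(BJ)/def2-SVP in the gas phase.

The verdicts can now be taken item by item. On the forming bond, the blind forecast of 1.85 Å for C7-C2 at the transition state came out 0.21 Å too short. On the breaking bond, the forecast of 2.05 Å for N6-C7 came out 0.24 Å too short. On the place of the saddle point along the path, the blind forecast that the transition state would be late does not hold: the saddle point is central. On the height of the step, the blind forecast of 68.0 kcal/mol for the barrier in electronic energy above the minimum at the reactant end of the path at ωB97M-V/def2-TZVP//B3LYP-D3(BJ)/def2-SVP in the gas phase came out 13.7 kcal/mol too low.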